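Which bonds have to be made and broken, named by their atom labels, in `COC(=O)[C:5]1=[C:8](C(F)(F)F)[C@H:9]2[C:7](Cl)=[CH:1][C@@H:6]1[C:11](=O)[O:3]2>>O=[C:11]=[O:3].COC(=O)[c:5]1[cH:6][cH:1][c:7](Cl)[cH:9][c:8]1C(F)(F)F`? As drawn, from left to right, this step is a retro-Diels-Alder loss of carbon dioxide from the bicyclic adduct of a 2-pyrone and an alkyne. C6-C11 and C9-O3 are the two bonds that break, and no bond forms between atoms that are apart in the reactant. The reactant is built on a six-membered carbon ring, running C5, C8, C9, C7, C1, C6, and a two-atom bridge joins C6 to C9 across it: C11, which carries a doubly bonded oxygen, is attached to C6 and to O3, and O3 is attached to C9. C6 and C9 are the bridgeheads, each with one hydrogen; C6 stands between C1 and C5, and C9 stands between C7 and C8. C5 carries the methyl ester group and is double-bonded to C8, which carries the trifluoromethyl group. C7 carries the chlorine and is double-bonded to C1, which carries a hydrogen. New in the ring product is the benzene ring itself: C5-C8 and C1-C7, double in the reactant, and C6-C1, C6-C5, C7-C9 and C9-C8, single in the reactant, are now its ring bonds, and C6 and C9 are ring carbons with one hydrogen each. New in carbon dioxide is the second carbon-oxygen double bond, O3-C11, and C11 now bears nothing but its two oxygens. Gas phase, electronic energies, barriers from the reactant at its lowest located minimum; the geometries come from B3LYP-D3(BJ)/def2-SVP. -0.3 kcal/mol: by so much this step's barrier moves from B3LYP/def2-SVP, 17.4 kcal/mol, to B3LYP-D3(BJ)/def2-SVP, 17.1 kcal/mol. Its class, 357 steps computed alike, has a median of -0.4 kcal/mol for that change, with eight of ten from -0.7 kcal/mol to -0.1 kcal/mol: this step lies inside that span. Take the barrier at B3LYP/def2-SVP of a next step computed alike and add the median of its class; the barrier at B3LYP-D3(BJ)/def2-SVP should lie within 0.3 kcal/mol of that: of the steps counted, eight of ten or more bear that out. This step's own barriers, 17.4 kcal/mol at B3LYP/def2-SVP and 17.1 kcal/mol at B3LYP-D3(BJ)/def2-SVP, differ by 0.3 kcal/mol; with the median added the sum reads 17.0 kcal/mol and misses by 0.1 kcal/mol: within the allowance. The 357 steps counted include this step.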